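Let us put on the board what the forecaster could see: the drawn structures, the list of bonds that change, the level and the medium. What it could not see is any number from the calculation.

We write the step out: `C[C:5](=[N:7][CH2:3][CH2:1]C)[CH3:4]>>C[C:5]([N:7]=[CH2:3])=[CH2:4].C[CH3:1]`. Take the left side. N7 is double-bonded to C5, and C5 carries a methyl group and C4, a second methyl group that holds H4. On N7 hangs a propyl chain: C3, then C1, then a terminal methyl group. On the right we have `[CH2:3]=[N:7][C:5](=[CH2:4])C` and `C[CH3:1]`. C1-H4 forms. C4-H4 breaks, and so does C3-C1. C4-C5 rises to a double bond, C5-N7 drops to a single bond, and C3-N7 rises to a double bond. H4, C4, C5, N7, C3 and C1 make up a ring of six atoms at the transition state.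

The forecaster reasoned that nothing in the structures would offer special stabilization. It reasoned that H4 on C4 would be only weakly activated and that C3-C1 would be a plain single bond. The forecaster inferred its barrier from the bond reorganisation that a cyclic array of six atoms would need. The forecaster expected H4 to stand close to midway between C4 and C1. It should then have C1-H4 somewhat longer than a normal bond to hydrogen. The forecaster expected C3-C1 to be stretched considerably and still unbroken. The forecaster judged the energy profile to be roughly balanced, and it concluded that the transition state would be central.

Now we turn to the calculation, and we fix the convention: unless something else is named, an energy here is an electronic energy at ωB97M-V/def2-TZVP on geometries from B3LYP-D3(BJ)/def2-SVP in the gas phase, and a barrier is counted from the minimum at the reactant end of the path. For our step the calculation gives a barrier in electronic energy above the minimum at the reactant end of the path at ωB97M-V/def2-TZVP//B3LYP-D3(BJ)/def2-SVP in the gas phase that comes to 79.5 kcal/mol. The blind forecast of 55.0 kcal/mol for the barrier in electronic energy above the minimum at the reactant end of the path at ωB97M-V/def2-TZVP//B3LYP-D3(BJ)/def2-SVP in the gas phase was 24.5 kcal/mol too low. Across the whole step we then write down a reaction energy in electronic energy between the minima at the two ends of the path at ωB97M-V/def2-TZVP//B3LYP-D3(BJ)/def2-SVP in the gas phase that comes to 23.5 kcal/mol. At this level the step runs further uphill than the roughly balanced profile that the forecaster expected.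

Let us look at the saddle point itself, which has a single imaginary frequency of 1532i cm-1. C1-H4 makes up 51% of the stretching of the three forming and breaking bonds in the imaginary mode, and C4-H4 makes up 49% of the stretching of the three forming and breaking bonds in the imaginary mode. C3-C1 makes up 0% of the stretching of the three forming and breaking bonds in the imaginary mode. Along the path the bonds change in one stage.

Next we take the hydrogen in transit, starting on its receiving side. The optimised structure has C1-H4 measuring 1.44 Å at the transition state, and we can set beside it C1-H4 measuring 1.10 Å at the product end of the path. The blind forecast of 1.38 Å for C1-H4 at the transition state was 0.06 Å too short, which counts as a hit. On the giving side we start from C4-H4 measuring 1.10 Å at the reactant end of the path and arrive at C4-H4 measuring 1.35 Å at the transition state. C4-H4 at the transition state, 1.35 Å, is shorter than C1-H4, 1.44 Å. The carbon-carbon bond comes next, with C3-C1 measuring 1.54 Å at the reactant end of the path and C3-C1 measuring 2.34 Å at the transition state. The forecast of 2.10 Å for C3-C1 was 0.24 Å too short.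

How far have the bonds come? We need one more convention for that: the charges are IAO charges and the bond orders are of Wiberg's kind, in the IAO basis, at B3LYP-D3(BJ)/def2-SVP. The three bonds that form or break show C1-H4 with a bond order of 0.43 at the transition state, C4-H4 with a bond order of 0.49 and C3-C1 with a bond order of 0.37. The bonds of the nitrogen-containing chain show C4-C5 with a bond order of 1.33, C5-N7 with a bond order of 1.42 and C3-N7 with a bond order of 1.51. On the hydrogen's receiving carbon we set C1 with a charge of -0.22 e at the reactant end of the path beside C1 with a charge of -0.34 e at the transition state. On its giving carbon we set C4 with a charge of -0.42 e at the reactant end of the path beside C4 with a charge of -0.40 e at the transition state.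

Now for progress, bond by bond. C1-H4 has made 45% of its change in bond order, and C4-H4 has made 49% of its change in bond order. C3-C1 has made 63% of its change in bond order.

That leaves the look of the transition state as a whole. The three forming and breaking bonds have made 52% of their change in bond order on average. The blind forecast that the transition state would be central holds: the transition state is central.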